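`Cl/[CH:4]=[CH:5]\[CH:7]=[CH2:8].N#C[C:6]#[CH:1]`

Look for the two bonds that have to be made, C8-C6 and C4-C1, in this reaction: `Cl/[CH:4]=[CH:5]\[CH:7]=[CH2:8].N#C[C:6]#[CH:1]>>N#C[C:6]1=[CH:1][C@@H:4](Cl)[CH:5]=[CH:7][CH2:8]1`. The step drawn here, read from left to right, is a Diels-Alder reaction with an alkyne as the dienophile.

What have you got on the left? The diene `[CH2:8]=[CH:7]/[CH:5]=[CH:4]\Cl` is a chain of four carbons in the order C4, C5, C7, C8, with double bonds C5-C4 and C8-C7 and a single bond C7-C5 between them. C8 is a methylene end with two hydrogens. C4 carries one hydrogen and the chlorine, and the drawing puts the chlorine and C7 on the same side of C5-C4. The alkyne `[CH:1]#[C:6]C#N` is cyanoacetylene. Its reacting triple bond is C6-C1: C1 bears a hydrogen, and C6 bears the cyano group, whose own triple bond to nitrogen stays untouched.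

Which end meets which? The methylene end C8 joins C6, the carbon with the cyano group, and C4, the carbon with the chlorine, joins C1, the carbon with the hydrogen. Does anything have to break outright? No atom leaves either molecule: you keep the hydrogens, the chlorine and the cyano group where they are. What becomes of the old bonds, then? C8-C7 drops to a single bond, and C5-C4 drops to a single bond. C7-C5 rises to a double bond. C6-C1 goes from triple to double. At the saddle point the reacting atoms form a ring of six atoms.

The product `N#C[C:6]1=[CH:1][C@@H:4](Cl)[CH:5]=[CH:7][CH2:8]1` shows you a new ring of six carbons, in which C4 is now a stereocentre bearing the chlorine and a hydrogen.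

Gas phase, electronic energies, barriers from the separated molecules; the geometries come from B3LYP-D3(BJ)/def2-SVP. This step's barrier is 19.9 kcal/mol at B3LYP-D3(BJ)/def2-SVP and 22.5 kcal/mol at B3LYP-D3(BJ)/def2-TZVP: it moves by +2.6 kcal/mol. For that change the class's median is +2.5 kcal/mol over 78 steps computed alike; eight of ten lie between +1.6 kcal/mol and +3.1 kcal/mol; this step lies inside that span. In eight of ten or more of these steps the class's median, added to the barrier at B3LYP-D3(BJ)/def2-SVP, gave the barrier at B3LYP-D3(BJ)/def2-TZVP to within 0.9 kcal/mol: on a next step of the class computed alike allow for that much. This step's own sum, 22.4 kcal/mol, misses its barrier at B3LYP-D3(BJ)/def2-TZVP by 0.1 kcal/mol: within the allowance.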